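Two bonds have to form and one has to break in `c1ccc(CC[C:9]#[CH:5])cc1.C1CO[BH:2]O1>>c1ccc(CC[C:9](=[CH2:5])[B:2]2OCCO2)cc1`. C9-B2 and C5-H2 are the new bonds, and B2-H2 is the bond that is lost. Boron ends on C9, the carbon that carries the chain to the phenyl ring, and the hydrogen taken from boron ends on C5, the terminal carbon. The triple bond C9-C5 of the starting material stands as a double bond in the product. The five-membered ring of `B1OCCO1`, with its two oxygens, is carried over unchanged into `C=C(CCc1ccccc1)B1OCCO1`. As drawn, from left to right, this step is a hydroboration of an alkyne by a free monomeric borane, boron and hydrogen adding to one side over four centres.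

At which level were the structures found? The saddle point and the minima on both sides were optimised at B3LYP-D3(BJ)/def2-SVP in gas phase, and each other level is a single point on those geometries. Two questions are open: how high is the barrier at the geometry's own level, and what does each of the other levels give for it?

Unless something else is named, an energy here is an electronic energy at B3LYP-D3(BJ)/def2-SVP in the gas phase and a barrier is counted from the separated molecules. For the geometry's own level, the calculation arrives at a barrier of 30.4 kcal/mol at B3LYP-D3(BJ)/def2-SVP in the gas phase, in electronic energy, above the separated molecules.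

What do the single points give? The first of them comes to a barrier of 31.5 kcal/mol at M06-2X/6-31G(d)//B3LYP-D3(BJ)/def2-SVP in the gas phase, in electronic energy, above the separated molecules. With the larger basis set of that pair, the second stands at a barrier of 33.3 kcal/mol at M06-2X/6-311+G(d,p)//B3LYP-D3(BJ)/def2-SVP in the gas phase, in electronic energy, above the separated molecules. Turning to the other single-point method, the third comes out as a barrier of 28.7 kcal/mol at ωB97X-D/def2-SVP//B3LYP-D3(BJ)/def2-SVP in the gas phase, in electronic energy, above the separated molecules. The fourth and final single point yields a barrier of 32.8 kcal/mol at ωB97X-D/6-311+G(d,p)//B3LYP-D3(BJ)/def2-SVP in the gas phase, in electronic energy, above the separated molecules.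

Now the energy between the two ends of the step, in the same order of levels. The geometry's own level places the two sides at a reaction energy of -54.8 kcal/mol at B3LYP-D3(BJ)/def2-SVP in the gas phase, in electronic energy, between the separate, relaxed molecules of the two sides. The first single point gives a reaction energy of -52.7 kcal/mol at M06-2X/6-31G(d)//B3LYP-D3(BJ)/def2-SVP in the gas phase, in electronic energy, between the separate, relaxed molecules of the two sides. Next comes a reaction energy of -49.5 kcal/mol at M06-2X/6-311+G(d,p)//B3LYP-D3(BJ)/def2-SVP in the gas phase, in electronic energy, between the separate, relaxed molecules of the two sides. The third entry is a reaction energy of -56.4 kcal/mol at ωB97X-D/def2-SVP//B3LYP-D3(BJ)/def2-SVP in the gas phase, in electronic energy, between the separate, relaxed molecules of the two sides. The fourth is a reaction energy of -52.0 kcal/mol at ωB97X-D/6-311+G(d,p)//B3LYP-D3(BJ)/def2-SVP in the gas phase, in electronic energy, between the separate, relaxed molecules of the two sides.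

How large is the shift in the barrier at each single point, set against the geometry's own level? Taking the levels in that order once again, from B3LYP-D3(BJ)/def2-SVP to M06-2X/6-31G(d)//B3LYP-D3(BJ)/def2-SVP the barrier, counted from the separated molecules, rises by 1.1 kcal/mol; both barriers are in electronic energy in the gas phase. For the second single point, from B3LYP-D3(BJ)/def2-SVP to M06-2X/6-311+G(d,p)//B3LYP-D3(BJ)/def2-SVP the barrier, counted from the separated molecules, rises by 2.9 kcal/mol; both barriers are in electronic energy in the gas phase. For the third, from B3LYP-D3(BJ)/def2-SVP to ωB97X-D/def2-SVP//B3LYP-D3(BJ)/def2-SVP the barrier, counted from the separated molecules, falls by 1.7 kcal/mol; both barriers are in electronic energy in the gas phase. For the fourth, from B3LYP-D3(BJ)/def2-SVP to ωB97X-D/6-311+G(d,p)//B3LYP-D3(BJ)/def2-SVP the barrier, counted from the separated molecules, rises by 2.4 kcal/mol; both barriers are in electronic energy in the gas phase.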